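I start where the forecaster started. The forecaster thought of an alkyl carbon that moves from one carbon to another while an oxygen swings in. Let me set the structures down before I go on.

The reactant is `[H]/N=[C:4](\C)[CH2:7]C[C:2](O)=[O:6]`. C4 is the imine carbon. It carries a methyl group, the imino nitrogen and the methylene C7. One further methylene links C7 to C2. C2 is the carboxyl carbon, with a hydroxyl group and the doubly bonded O6.

The product is `[H]/N=[C:4](\C)[O:6][C:2]1(O)C[CH2:7]1`. Here C7 sits on C2, and these two carbons and the methylene between them make a ring of three atoms. O6 now bridges C2 and C4.

I read off the changes. C7-C4 breaks. C7-C2 forms. C4-O6 forms. C2-O6 drops to a single bond. The reacting atoms C7, C2, O6 and C4 form a ring of four atoms at the transition state.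

Now the forecaster's reasoning, kept short. The forecaster judged that nothing in the structures would help the step. It reasoned that the bond between C7 and C4 should be an ordinary strong sigma bond with no leaving-group character. It reasoned that a plain methylene would bring no cation-like support to the transfer. The forecaster argued that C2 would have to pyramidalize in order to take on another heavy atom. The forecaster expected the product to lie above the reactant in energy, since a small ring would be built and the carbonyl pi bond would be given up. An awkward shift of several bonds at once should then cost a very high barrier, in the forecaster's view. The forecaster concluded that the transition state would look like the product, with the new carbon-carbon bond expected to be largely made and the old one expected to be substantially stretched. The forecaster expected the transition state to be late.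

Now I go to the calculation. I take geometry before energy.

I begin with the bond that closes the small ring. The optimised saddle point has C7-C2 at 2.18 Å at the transition state. For this distance, the forecast of 2.00 Å for C7-C2 is 0.18 Å shorter than the calculated value. I note the end value as well: the closed ring shows C7-C2 at 1.50 Å at the product end of the path.

Next, the bond that lets go. It starts as C7-C4 at 1.52 Å at the reactant end of the path. The saddle point then has C7-C4 at 2.28 Å at the transition state. The forecast of 2.10 Å for C7-C4 is 0.18 Å shorter than the calculated value.

The carbon-oxygen contact is the third one. I find C4-O6 at 1.49 Å, and the product has C4-O6 at 1.35 Å at the product end of the path.

Now the height. One convention comes in at this point: energies are given in electronic energy at M06-2X/def2-TZVP//B3LYP-D3(BJ)/def2-SVP in the gas phase, unless something else is named, and a barrier is counted from the minimum at the reactant end of the path. The climb comes out as a 98.1 kcal/mol barrier in electronic energy above the minimum at the reactant end of the path at M06-2X/def2-TZVP//B3LYP-D3(BJ)/def2-SVP in the gas phase. On the height, the blind forecast of 75.0 kcal/mol for the barrier in electronic energy above the minimum at the reactant end of the path at M06-2X/def2-TZVP//B3LYP-D3(BJ)/def2-SVP in the gas phase lies 23.1 kcal/mol under the calculated value. The other end of the path gives a reaction energy of 36.6 kcal/mol in electronic energy between the minima at the two ends of the path at M06-2X/def2-TZVP//B3LYP-D3(BJ)/def2-SVP in the gas phase.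

What is left is the look of the transition state. How far has each bond come? I need a definition for that: by bond order is meant the Wiberg bond order in the IAO basis, by charge the IAO charge, at B3LYP-D3(BJ)/def2-SVP. I go bond by bond. C7-C2 has covered 26% of the way to its product bond order at the transition state. C4-O6 has covered 71% of the way to its product bond order. C7-C4 has covered 70% of the way to its product bond order. The sequence is stated too: along the path C7-C4 changes before C7-C2, and along the path C7-C2 lags behind C4-O6. Still, the path has a single stage.

One look at the migrating carbon. It goes from C7 with a charge of -0.25 e at the reactant end of the path to C7 with a charge of -0.51 e at the transition state.

Then the average. The three forming and breaking bonds have made 55% of their change in bond order on average. Where does that place the saddle point along the way? The blind forecast that the transition state would be late does not hold: the transition state is central.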